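In `C/[CH:5]=[CH:4]\Br.Fc1cc(F)cc([C:8](=[O:10])[O:1][OH:3])c1>>C[C@@H:5]1[C@H:4](Br)[O:3]1.Fc1cc(F)cc([C:8]([OH:10])=[O:1])c1`, the bonds C5-O3, C4-O3 and H3-O10 have to be made, and the bonds O3-H3 and O3-O1 have to be broken.

The step drawn here, read from left to right, is an epoxidation of an alkene by a peracid (the Prilezhaev reaction).

The alkene is a bromopropene. C4 carries bromine and one hydrogen, C5 carries a methyl group and one hydrogen, and the drawing places the bromine and the methyl group cis across the C5-C4 double bond. The peracid is a benzene ring with two fluorine atoms, each meta to the ring carbon that holds the peracid group. In that group, C8 is double-bonded to O10 and single-bonded to O1, O1 is joined to O3, and O3 carries H3. O3, the outer oxygen of the peroxide link, passes from O1 to the alkene, where it bonds to both C4 and C5. H3 passes from O3 to O10. C5-C4 drops to a single bond. O1-C8 rises to a double bond, and C8-O10 drops to a single bond.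

One product is an epoxide, a three-membered ring of two carbons and one oxygen, and each of its two ring carbons is a stereocentre as drawn. The other product is a difluorobenzoic acid, whose carboxylic acid group has O1 as its carbonyl oxygen and O10 as its hydroxyl oxygen, bearing H3.

The geometries come from B3LYP-D3(BJ)/def2-SVP and stay the same at both levels; all energies are electronic energies in the gas phase; reaction energies are differences between the separate, relaxed molecules of the two sides. For this step the calculation gives a reaction energy of -54.5 kcal/mol at M06-2X/def2-TZVP and of -51.7 kcal/mol at ωB97M-V/def2-TZVP: the reaction energy shifts by +2.8 kcal/mol. Within the class, over 503 counted steps, the same change of level shifts the reaction energy by +3.1 kcal/mol in the median, by +2.5 kcal/mol to +3.8 kcal/mol in eight of ten; among those counted, this step lies inside that span. Given a further step of the class, the estimate of the reaction energy at ωB97M-V/def2-TZVP is the value at M06-2X/def2-TZVP plus 3.1 kcal/mol, usually to within 0.7 kcal/mol, that span's farthest reach from its median; what the margin covers is the shift's spread among the counted steps, not the error of either level. On this step: -54.5 kcal/mol plus 3.1 kcal/mol gives -51.4 kcal/mol, where ωB97M-V/def2-TZVP gives -51.7 kcal/mol; the difference, 0.3 kcal/mol, is inside the margin.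

How often such an estimate holds was counted on some computed cases of the class; for further cases it may hold less often.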